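In `C[O:2][C:3](C)(C)/[N:8]=[CH:7]/O>>C[O:2][CH:7](O)[N:8]=[C:3](C)C`, the bond to be made is C7-O2 and the bond to be broken is C3-O2. A class means here the same pattern of bonds that form, break or change their order, between the same elements; its members are steps of two public data sets, computed anew.

The reactant `C[O:2][C:3](C)(C)/[N:8]=[CH:7]/O` is an open chain, and the four reacting atoms lie along it in the order O2, C3, N8, C7. C3 is a saturated carbon with four neighbours: O2, N8 and two methyl groups. It bears no hydrogen. O2 is the oxygen of a methoxy group, bonded to C3 and to its own methyl carbon. N8 carries a single bond to C3 and a double bond to C7, and it bears no hydrogen either. C7 has three neighbours: N8, the oxygen of a hydroxyl group and one hydrogen. O2 and C7 are unbonded in this structure, with C3 and N8 lying between them along the chain.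

C7-O2 forms, and C3-O2 breaks, so the methoxy group passes from C3 to C7 as one unit, with its oxygen-methyl bond intact. C7-N8 drops to a single bond, and C3-N8 rises to a double bond. All four bonds that change lie among the same four atoms, two of them between carbon and oxygen and two between carbon and nitrogen. The hydroxyl group and the hydrogen on C7 stay in place, as do the two methyl groups on C3. Neither end of the step holds a ring as drawn. At the saddle point, O2, C3, N8 and C7 form a ring of four atoms.

In the product `C[O:2][CH:7](O)[N:8]=[C:3](C)C`, C7 is a saturated carbon that newly bears the methoxy group, and C3 is now the doubly bonded carbon of a new double bond to N8.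

Both barriers are electronic energies in the gas phase, counted from the minimum at the reactant end of the path, on geometries from B3LYP-D3(BJ)/def2-SVP. The barrier of this step: 60.7 kcal/mol at M06-2X/def2-TZVP; 56.5 kcal/mol at ωB97M-V/def2-TZVP; the move, -4.2 kcal/mol. Among the 72 steps of its class computed alike the median move is -3.7 kcal/mol; between -4.5 kcal/mol and -2.5 kcal/mol lie eight of ten: this step lies inside that span. For a next step of this class computed alike: add the class's median to the barrier at M06-2X/def2-TZVP and allow for 1.2 kcal/mol: in eight of ten or more of these steps the sum lay that near the barrier at ωB97M-V/def2-TZVP. This step's own sum, 57.0 kcal/mol, misses its barrier at ωB97M-V/def2-TZVP by 0.5 kcal/mol: within the allowance; with nothing added the two barriers lie 4.2 kcal/mol apart; this step is itself among the 72 steps counted.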